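`C[C:7](=[CH:1][CH-:4][N+:10](c1ccccc1)=[CH2:6])[CH3:5]`

Start with the groups at the reacting atoms as drawn: C5 is a methyl group on C7, next to a second methyl group, and C6 is a methylene end on N10, which also bears a phenyl group: `C[C:7](=[CH:1][CH-:4][N+:10](c1ccccc1)=[CH2:6])[CH3:5]>>C[C:7](/[CH:1]=[CH:4]\[N:10](c1ccccc1)[CH3:6])=[CH2:5]`. As drawn, from left to right, this step is a [1,6] shift of hydrogen from a methyl group, cis to the dipole on the far carbon of the vinyl group, to the methylene end of a vinyl azomethine ylide, giving an N-methyl-1-aminodiene.

What is the molecule on the left? It is a vinyl azomethine ylide: N10 carries a formal positive charge and a double bond to C6, and its neighbour C4 carries a formal negative charge. C4 is joined to C1, and C1 is joined by a double bond to C7. What do you find on the right? It is an aminodiene with no formal charges, in which N10 is bonded to C4, C6 and the phenyl group.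

Which bond is new? H5-C6 forms. Which bond is gone? H5-C5 breaks, and H5 passes from C5 to C6. Count the chain between those two carbons: C5, C7, C1, C4, N10 and C6 make six atoms. Around that chain, C5-C7 rises to a double bond and C1-C4 rises to a double bond. C7-C1 drops to a single bond, and N10-C6 drops to a single bond. What sits at the two ends now? C6 is a methyl group holding the former H5, and C5 is a methylene end on C7.

The two levels differ in how the energy is computed, not in the structures: the geometries are those of B3LYP-D3(BJ)/def2-SVP; all energies are electronic energies in the gas phase; a reaction energy is the difference between the reactant and the product, each at its lowest located minimum. From M06-2X/def2-TZVP to ωB97M-V/def2-TZVP this step's reaction energy goes from -25.9 kcal/mol to -27.1 kcal/mol; that is a shift of -1.2 kcal/mol. In this class, with 127 steps counted, shifts run from -2.6 kcal/mol to -1.0 kcal/mol in eight cases of ten, with a median of -1.7 kcal/mol; this step is among those counted and lies inside that span. With a further step of this class in hand, the estimate of the reaction energy at ωB97M-V/def2-TZVP is the value at M06-2X/def2-TZVP less 1.7 kcal/mol, with a margin of 0.9 kcal/mol, that span's farthest reach from its median; what the margin covers is the shift's spread among the counted steps, not the error of either level; 0.9 kcal/mol of margin on a median of 1.7 kcal/mol is more than half: what carries to a further step is the direction of the shift more than its size. Applied to this step, the rule turns -25.9 kcal/mol into -27.6 kcal/mol (less 1.7 kcal/mol), against -27.1 kcal/mol at ωB97M-V/def2-TZVP, a gap of 0.5 kcal/mol, inside the margin; the rule aside, 1.2 kcal/mol separates the value at M06-2X/def2-TZVP from the value at ωB97M-V/def2-TZVP.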